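`[N-:2]=[N+:6]=[O:7].C1CC1[CH:9]=[CH2:1]>>C1CC1[C@@H:9]1[O:7][N:6]=[N:2][CH2:1]1`

`[N-:2]=[N+:6]=[O:7].COB(OC)[CH:9]=[CH2:1]>>COB(OC)[C@@H:9]1[O:7][N:6]=[N:2][CH2:1]1`

As drawn, from left to right, either reaction is a 1,3-dipolar cycloaddition of nitrous oxide to an alkene.

The dipole is the same in both reactions: nitrous oxide, a chain of three atoms, N2, N6 and O7, with a formal negative charge drawn on the terminal N2 and a formal positive charge on the central N6. The alkene core is shared as well: each partner carries a terminal methylene, C1, double-bonded to C9, a carbon with one hydrogen. Two bonds form in both the cyclopropyl member and the dimethoxyboryl member: O7-C9 joins the oxygen end of the dipole to the substituted alkene carbon, and N2-C1 joins the terminal nitrogen to the methylene carbon. No bond breaks outright as drawn. O7-N6 drops to a single bond, C9-C1 drops to a single bond, and N2-N6 is drawn double on either side. The one change is the group on C9, an atom that gains a bond: a three-membered carbon ring, joined through one ring carbon, in the cyclopropyl member; a boron bearing two methoxy groups, joined through boron, in the dimethoxyboryl member. Each product is a five-membered ring of C9, O7, N6, N2 and C1, with the group on C9 outside the ring.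

Either member's barrier starts from the separated molecules; two barriers that lie 1.0 kcal/mol or less apart count as too close to call; the geometries come from the gas phase for both media; electronic energy and the level B3LYP-D3(BJ)/def2-SVP apply to every barrier here. In the gas phase the barrier is 22.4 kcal/mol for the cyclopropyl member and 20.1 kcal/mol for the dimethoxyboryl member: the two lie 2.3 kcal/mol apart, and the dimethoxyboryl member has the lower barrier. For the cyclopropyl member the barrier in a conductor-like polarizable continuum model of acetonitrile is 22.1 kcal/mol, for the dimethoxyboryl member it is 20.9 kcal/mol; between the two lies a gap of 1.2 kcal/mol, the dimethoxyboryl member being the lower. Set against the gas phase, the conductor-like model of acetonitrile moves the cyclopropyl member's barrier by -0.3 kcal/mol and the dimethoxyboryl member's by +0.8 kcal/mol: the gap (the dimethoxyboryl member's barrier less the cyclopropyl member's) goes from -2.3 kcal/mol to -1.2 kcal/mol and so moves by 1.1 kcal/mol. For the 214 pairs counted in this class, which 201 reactions make up, the median size of a barrier's move is 0.4 kcal/mol, that of a gap's move 0.5 kcal/mol; 1.0 kcal/mol or less is the move of eight gaps in ten; the order that is called in the gas phase, in 120 pairs, stands in the conductor-like model of acetonitrile in 108, is turned round in none and is too close to call in 12; the count takes in this pair too. Should a further pair of this class come up, take the gap in the gas phase as the estimate of the gap in the conductor-like model of acetonitrile, usually to within 1.0 kcal/mol; a barrier's own median move, 0.4 kcal/mol, does not exceed a gap's 0.5 kcal/mol; what is counted is what the change of medium does to a pair's gap, not the error of the continuum model. The gap of this pair moves by 1.1 kcal/mol, which lies beyond the 1.0 kcal/mol that covers eight cases of ten; and the order stands: the lower barrier is the dimethoxyboryl member's in the gas phase and in the conductor-like model of acetonitrile.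

How often such an estimate holds was counted on some computed cases of the class; for further cases it may hold less often.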